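`CC[CH:9]=[N+:1]=[N-:4].CN(C)C(=O)[C:8]#[CH:6]`

Five atoms, C9, N1, N4, C6 and C8, make up the ring in which the bonds change in `CC[CH:9]=[N+:1]=[N-:4].CN(C)C(=O)[C:8]#[CH:6]>>CC[C@H:9]1[N:1]=[N:4][CH:6]=[C:8]1C(=O)N(C)C`. As drawn, from left to right, this step is a 1,3-dipolar cycloaddition of a diazo compound to an alkyne.

C9 is the carbon of the diazo group; it carries the ethyl group and one hydrogen, and N4 is the terminal nitrogen. C8 is the alkyne carbon that bears the dimethylamide group, and C6 is the terminal alkyne carbon with its hydrogen. Two bonds form, C9-C8 and N4-C6, and the ring closes. C9-N1 drops to a single bond, and C8-C6 ends as the double bond of the new ring.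

How high is the saddle point between the two ends of this step? The setting, unless another is named: electronic energy, ωB97M-V/def2-TZVP//B3LYP-D3(BJ)/def2-SVP, the gas phase, with a barrier measured from the separated molecules. For this saddle point the calculation finds a barrier that comes to 9.3 kcal/mol above the separated molecules, in electronic energy at ωB97M-V/def2-TZVP//B3LYP-D3(BJ)/def2-SVP in the gas phase.

From where else can the height be taken? The two partners also form a complex, and that minimum at the reactant end of the path is a starting point of its own. The same saddle point then carries a barrier that comes to 14.5 kcal/mol above the complex of the two partners, in electronic energy at ωB97M-V/def2-TZVP//B3LYP-D3(BJ)/def2-SVP in the gas phase.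

How far apart do the two starting points lie on the level of the geometries?

Counted from the complex of the two partners the barrier in electronic energy at B3LYP-D3(BJ)/def2-SVP in the gas phase is 7.3 kcal/mol higher than counted from the separated molecules. Keep basis-set superposition in mind: with a double-zeta basis, partners that sit close use each other's basis functions, so the complex and the saddle point both come out a few kcal/mol too low relative to the separated molecules.

What becomes of the number when the structures stay and the method for the energy changes? Level after level on the same structures (the saddle point and the minima on both sides, from B3LYP-D3(BJ)/def2-SVP), the barrier in electronic energy above the separated molecules in the gas phase reads 5.7 kcal/mol at B3LYP-D3(BJ)/def2-SVP, 4.8 kcal/mol at PBE0-D3(BJ)/def2-SVP, 9.9 kcal/mol at ωB97X-D/6-311+G(d,p), 11.5 kcal/mol at ωB97X-D/def2-TZVP and 9.3 kcal/mol at ωB97M-V/def2-TZVP.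

How does each of these stand against the level that produced the geometries? From B3LYP-D3(BJ)/def2-SVP to PBE0-D3(BJ)/def2-SVP//B3LYP-D3(BJ)/def2-SVP the barrier, counted from the separated molecules, moves by 0.9 kcal/mol: the two values count as about the same; both barriers are in electronic energy in the gas phase. Next comes this comparison: from B3LYP-D3(BJ)/def2-SVP to ωB97X-D/6-311+G(d,p)//B3LYP-D3(BJ)/def2-SVP the barrier, counted from the separated molecules, rises by 4.2 kcal/mol; both barriers are in electronic energy in the gas phase. With the other basis set for the same functional, from B3LYP-D3(BJ)/def2-SVP to ωB97X-D/def2-TZVP//B3LYP-D3(BJ)/def2-SVP the barrier, counted from the separated molecules, rises by 5.8 kcal/mol; both barriers are in electronic energy in the gas phase.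

Does a continuum around the molecules move the barrier? Two solvents, each in two models, settle this. For the first solvent, the barrier, counted from the separated molecules, rises by 1.8 kcal/mol on the way from the gas phase into a conductor-like polarizable continuum model of acetonitrile, at B3LYP-D3(BJ)/def2-SVP, in electronic energy. In its second model, the barrier, counted from the separated molecules, rises by 1.6 kcal/mol on the way from the gas phase into the SMD (solvation model based on density) continuum model of acetonitrile, at B3LYP-D3(BJ)/def2-SVP, in electronic energy. For the second solvent, the barrier, counted from the separated molecules, moves by 1.0 kcal/mol on the way from the gas phase into a conductor-like polarizable continuum model of toluene, at B3LYP-D3(BJ)/def2-SVP, in electronic energy: the two values count as about the same. In its second model, the barrier, counted from the separated molecules, rises by 1.1 kcal/mol on the way from the gas phase into the SMD (solvation model based on density) continuum model of toluene, at B3LYP-D3(BJ)/def2-SVP, in electronic energy.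

Where does the step lead, once the ring has closed?

The step shows a reaction energy of -50.4 kcal/mol between the minima at the two ends of the path, in electronic energy at B3LYP-D3(BJ)/def2-SVP in the gas phase.

The step has a reaction energy of -54.3 kcal/mol between the minima at the two ends of the path, in electronic energy at ωB97M-V/def2-TZVP//B3LYP-D3(BJ)/def2-SVP in the gas phase.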